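Start at the reactant end of the path, with the two molecules as drawn. The whole step: `C[C:8]#[N+:3][CH2-:4].C1C[CH:5]=[CH:9]O1>>C[C:8]1=[N:3][CH2:4][C@@H:5]2CCO[C@H:9]12`. One partner, `C[C:8]#[N+:3][CH2-:4]`, is a short open chain of four heavy atoms: a methyl carbon on C8, a triple bond from C8 to N3, and then the methylene carbon C4 on N3. N3 carries the formal positive charge and C4 the formal negative one. The other partner, `C1C[CH:5]=[CH:9]O1`, is a five-membered ring holding one oxygen. Its double bond joins C5 and C9; C9 is bonded to the ring oxygen, and C5 to a ring methylene.

As drawn, from left to right, this step is a 1,3-dipolar cycloaddition of a nitrile ylide to an alkene.

The right-hand side, `C[C:8]1=[N:3][CH2:4][C@@H:5]2CCO[C@H:9]12`, has two five-membered rings sharing one edge. Reading the labels across the arrow, two bonds form, C8-C9 and C4-C5. C9-C5 drops to a single bond, and it is the edge that the two rings share. The new ring runs through C8, N3, C4, C5 and C9. C8 still carries its methyl group and is now doubly bonded to N3. In the product C4 is bonded to N3 and C5, and C9 to C8, C5 and the ring oxygen. Both C5 and C9 are drawn as stereocentres there. No drawn bond at the ring oxygen or at the two ring methylenes changes.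

So far that is all drawing. For the numbers I need my conventions written down once. Here, unless something else is named, barriers are counted from the complex of the two partners and given in electronic energy, in the gas phase, at B3LYP-D3(BJ)/def2-SVP. Also, the bond orders are of Wiberg's kind, in the IAO basis.

Take the two pairs of carbons in the new bonds, C8 with C9 and C4 with C5. 1% of the way along the stretch of the path in which the bonds change, the electronic energy at B3LYP-D3(BJ)/def2-SVP in the gas phase lies 6.9 kcal/mol above the complex of the two partners; C8-C9 measures 2.70 Å (bond order 0.06), C4-C5 measures 2.97 Å (0.05).

Where along the way does the transition state lie? 34% of the stretch of the path in which the bonds change lies before the transition state. How high is the climb to it? For that climb the calculation finds a barrier of 11.8 kcal/mol in electronic energy above the complex of the two partners at B3LYP-D3(BJ)/def2-SVP in the gas phase. Beside it stands a barrier of 12.7 kcal/mol in electronic energy above the complex of the two partners at ωB97M-V/def2-TZVP//B3LYP-D3(BJ)/def2-SVP in the gas phase. And how far have the two forming bonds come at the transition state? The two forming bonds have made 24% of their change in bond order at the transition state, on average: by that measure (under 40% early, over 60% late) it is early; where it lies on the way, in per cent of the stretch, is another measure. The path runs in one stage.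

Now back to C8-C9 and C4-C5, on the product side of the transition state. 75% of the way along the stretch of the path in which the bonds change, the electronic energy at B3LYP-D3(BJ)/def2-SVP in the gas phase lies 19.3 kcal/mol below the complex of the two partners; C8-C9 measures 1.98 Å (bond order 0.73), C4-C5 measures 1.95 Å (0.82). From the point at 75% of that stretch the energy has 46.1 kcal/mol yet to fall to the minimum at the product end of the path. The calculation gives a reaction energy of -65.4 kcal/mol in electronic energy between the minima at the two ends of the path at B3LYP-D3(BJ)/def2-SVP in the gas phase. This step's reaction energy is better taken from ωB97M-V/def2-TZVP, which on the same geometries gives -74.0 kcal/mol.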